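The bonds to be made in `Clc1ccc([C:6]#[N+:2][S-:9])cc1.c1cc([C:8]#[CH:5])co1>>Clc1ccc(-[c:6]2[n:2][s:9][cH:5][c:8]2-c2ccoc2)cc1` are C6-C8 and S9-C5, and the drawing marks no bond as broken. As drawn, from left to right, this step is a 1,3-dipolar cycloaddition of a nitrile sulfide to an alkyne.

On the left, C6 carries the chlorinated benzene ring and is drawn with a triple bond to N2, which holds S9 at the end of the chain. The partner, `[CH:5]#[C:8]c1ccoc1`, ends in the carbon C5, whose triple bond to C8 ties it to the furan ring. The new bonds join these ends: C6 meets C8, the carbon that bears the furan ring, and S9 meets C5, which keeps its hydrogen. The drawn product holds a new five-membered ring, with the chlorinated benzene ring and the furan ring on neighbouring carbons. C6-N2 and C8-C5, drawn as triple bonds on the left, stand in that ring on the right.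

How high is the saddle point between these two sides? And how far does that number depend on the level at which the energy is evaluated? The saddle point and the minima on both sides were optimised at B3LYP-D3(BJ)/def2-SVP in the gas phase, and every other level discussed here is a single point on those structures. What follows is electronic energy at B3LYP-D3(BJ)/def2-SVP in the gas phase wherever nothing else is named, with each barrier counted from the separated molecules.

The shifts come ahead of the barriers themselves. One single point keeps the basis set of the optimisation. In electronic energy in the gas phase, the change from B3LYP-D3(BJ)/def2-SVP to B3LYP/def2-SVP//B3LYP-D3(BJ)/def2-SVP raises the barrier, counted from the separated molecules, by 12.8 kcal/mol. Two others take a different functional and a different basis set, and each has its own shift. In electronic energy in the gas phase, the change from B3LYP-D3(BJ)/def2-SVP to ωB97M-V/def2-TZVP//B3LYP-D3(BJ)/def2-SVP raises the barrier, counted from the separated molecules, by 3.5 kcal/mol. In electronic energy in the gas phase, the change from B3LYP-D3(BJ)/def2-SVP to ωB97X-D/6-311+G(d,p)//B3LYP-D3(BJ)/def2-SVP raises the barrier, counted from the separated molecules, by 4.9 kcal/mol.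

The barriers stand in the same order, opened by the number from the optimisation itself. The calculation starts from a 6.8 kcal/mol barrier in electronic energy above the separated molecules at B3LYP-D3(BJ)/def2-SVP in the gas phase. Next comes a 19.6 kcal/mol barrier in electronic energy above the separated molecules at B3LYP/def2-SVP//B3LYP-D3(BJ)/def2-SVP in the gas phase. The third entry is a 10.3 kcal/mol barrier in electronic energy above the separated molecules at ωB97M-V/def2-TZVP//B3LYP-D3(BJ)/def2-SVP in the gas phase. The last is an 11.7 kcal/mol barrier in electronic energy above the separated molecules at ωB97X-D/6-311+G(d,p)//B3LYP-D3(BJ)/def2-SVP in the gas phase. Which of these values comes closest to the true barrier? This one saddle point leaves that question open.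

Now the whole step, from the separated molecules to the product. The first entry here is a -77.9 kcal/mol reaction energy in electronic energy between the separate, relaxed molecules of the two sides at B3LYP-D3(BJ)/def2-SVP in the gas phase. Beside it stands a -67.8 kcal/mol reaction energy in electronic energy between the separate, relaxed molecules of the two sides at B3LYP/def2-SVP//B3LYP-D3(BJ)/def2-SVP in the gas phase. The third entry is a -86.0 kcal/mol reaction energy in electronic energy between the separate, relaxed molecules of the two sides at ωB97M-V/def2-TZVP//B3LYP-D3(BJ)/def2-SVP in the gas phase. The series closes with a -82.1 kcal/mol reaction energy in electronic energy between the separate, relaxed molecules of the two sides at ωB97X-D/6-311+G(d,p)//B3LYP-D3(BJ)/def2-SVP in the gas phase.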